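Two methyl groups sit on boron in the reactant, and the boron-bearing methylene carbon stands next to a carbonyl group that carries a pentafluorophenyl ring: `C[B:9](C)[CH2:3][C:8](c1c(F)c(F)c(F)c(F)c1F)=[O:6]>>C[B:9](C)[O:6][C:8](c1c(F)c(F)c(F)c(F)c1F)=[CH2:3]`. The step drawn here, read from left to right, is a 1,3-shift of boron from carbon to oxygen in an alpha-boryl ketone.

What does each reacting atom bear in `C[B:9](C)[CH2:3][C:8](c1c(F)c(F)c(F)c(F)c1F)=[O:6]`? B9 has three carbon neighbours: the two methyl carbons and C3. No fourth group is drawn on it, and no formal charge. C3 is a methylene carbon with two hydrogens, bonded to B9 and to C8. C8 is the carbonyl carbon, and its three neighbours are C3, O6 and a ring carbon. O6 is bonded to C8 alone, by a double bond.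

What sits on the ring? It has six carbons and is the one ring in the molecule. One of its carbons is joined to C8, and each of the other five bears a fluorine atom, which leaves no hydrogen on the ring.

Which bonds change between the labelled atoms? B9-C3 breaks and B9-O6 forms. C3-C8 rises to a double bond, and C8-O6 drops to a single bond. The methyl groups and the ring take no part in these changes: each stays on the atom that bears it as drawn.

What is new in the product `[CH2:3]=[C:8]([O:6][B:9](C)C)c1c(F)c(F)c(F)c(F)c1F`? It has a boron-oxygen bond and a carbon-carbon double bond with a methylene end. C3 now bears its two hydrogens and the double bond to C8, O6 links C8 to B9, and B9 bears the two methyl groups and O6.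

Both barriers are electronic energies in the gas phase, counted from the reactant at its lowest located minimum, on geometries from B3LYP-D3(BJ)/def2-SVP. From B3LYP/def2-SVP to B3LYP-D3(BJ)/def2-SVP this step's barrier goes from 11.3 kcal/mol to 12.2 kcal/mol: by +0.9 kcal/mol. The 41 steps of its class computed alike show +0.9 kcal/mol in the median for that change, eight of ten between +0.1 kcal/mol and +1.4 kcal/mol: this step lies inside that span. A next step of this class computed alike: its barrier at B3LYP/def2-SVP plus the class's median, give or take 0.8 kcal/mol, is what to expect at B3LYP-D3(BJ)/def2-SVP: it held in eight of ten or more of these steps. For this step too the sum came within the allowance: 12.2 kcal/mol, 0.0 kcal/mol from its barrier at B3LYP-D3(BJ)/def2-SVP; without the median added the miss is 0.9 kcal/mol; this step is one of the 41 steps counted.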